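What did the forecaster have in hand, and what was missing? It had the two drawn structures, `C=[C:2]=[C:9]([OH:6])[CH:4]=[C:7]=[NH:3]` and `[H]/[N:3]=[C:7](\[OH:6])[CH:4]=[C:9]=[C:2]=C`, the bonds that change, and the method. It had no geometry of the saddle point, no energy, no bond order.

The drawings alone say this. The hydroxyl oxygen O6 sits on C9 in the reactant and on C7 in the product. C7-O6 forms and O6-C9 breaks. C4 lies between C9 and C7, so the oxygen moves across a chain of three carbons, and O6, C9, C4 and C7 are the four atoms that close a ring at the transition state. The hydrogen stays on O6 on both sides.

How high would such a shift stand? The forecaster reasoned that moving a heavy atom across a four-centre arrangement would normally be costly for want of orbital overlap. It argued that both ends are cumulene carbons, so that a lone pair of the oxygen could reach C7 within the molecular plane. It thought that C9 could take up the electrons of the loosening bond through its in-plane bond to C2. The forecaster concluded that the cost should come out well below that of a classical forbidden shift.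

Where on the path would the saddle point lie? The forecaster judged the two sides to be close in energy and the oxygen transfer to look symmetric. It therefore expected a central transition state, with both bonds to oxygen stretched to nearly equal lengths and the forming one expected to be slightly the longer.

Now the calculation, one question at a time. What has to be known about the geometry is how long each bond to oxygen is when it is intact and how long at the saddle point. The intact forming bond is seen in the product, with C7-O6 measuring 1.36 Å at the product end of the path. The optimised saddle point has C7-O6 measuring 1.65 Å at the transition state. On this distance, the forecast of 1.95 Å for C7-O6 came out 0.30 Å too long.

The breaking bond begins with O6-C9 measuring 1.37 Å at the reactant end of the path. In the same ring of four atoms the structure shows O6-C9 measuring 1.76 Å at the transition state. The forecast of 1.90 Å for O6-C9 came out 0.14 Å too long, which counts as a hit. The guess that the forming bond would be slightly the longer did not hold: it is the shorter of the two.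

Is this structure a true saddle point, and what moves in it? The frequencies give a single imaginary frequency of 709i cm-1. Within that motion, of the stretching of the two forming and breaking bonds in the imaginary mode, O6-C9 makes up 70%.

A length does not tell how far a bond has come; for that a bond order is needed, and a convention for it: by bond order is meant the Wiberg bond order in the IAO basis, by charge the IAO charge, at B3LYP-D3(BJ)/def2-SVP. At the saddle point the analysis finds a bond order of 0.62 for C7-O6 at the transition state and a bond order of 0.54 for O6-C9. Set against the two end points, C7-O6 has made 58% of its change in bond order, and O6-C9 has made 48% of its change in bond order. For the pair, the two forming and breaking bonds have made 53% of their change in bond order on average. As to where the saddle point lies, the blind forecast that the transition state would be central holds: the saddle point is central.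

What remains is the height. An energy needs a convention too: barriers are counted from the minimum at the reactant end of the path; unless something else is named they are given in electronic energy, in the gas phase, at ωB97M-V/def2-TZVP//B3LYP-D3(BJ)/def2-SVP. The two ends of the path are separated by a reaction energy of -10.2 kcal/mol in electronic energy between the minima at the two ends of the path at ωB97M-V/def2-TZVP//B3LYP-D3(BJ)/def2-SVP in the gas phase. At this level the step is more downhill than the forecaster expected in judging the two sides close in energy. The climb to the ring of four atoms is a barrier in electronic energy above the minimum at the reactant end of the path at ωB97M-V/def2-TZVP//B3LYP-D3(BJ)/def2-SVP in the gas phase that comes to 56.1 kcal/mol. For the height, the blind forecast of 38.0 kcal/mol for the barrier in electronic energy above the minimum at the reactant end of the path at ωB97M-V/def2-TZVP//B3LYP-D3(BJ)/def2-SVP in the gas phase came out 18.1 kcal/mol too low.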